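`C[C:9]([CH3:5])=[CH:6][C-:7](C)[N+:1]#[C:10]C(F)F`

Study notes, groups at the reacting atoms first. Two methyl groups sit on C9 at one end of the chain, and C5 is the carbon of one of them, with H5 among its hydrogens. At the other end C10 carries a difluoromethyl group, and C7, next to N1, carries a methyl group. The step as drawn: `C[C:9]([CH3:5])=[CH:6][C-:7](C)[N+:1]#[C:10]C(F)F>>C[C:9](=[CH2:5])/[CH:6]=[C:7](C)\[N:1]=[CH:10]\C(F)F`.

The step drawn here, read from left to right, is a [1,6] shift of hydrogen from a methyl group, cis to the dipole on the far carbon of the vinyl group, to the nitrile carbon of a C-vinyl nitrile ylide, giving a 2-azatriene.

The left side is an open-chain ylide with formal charges on neighbouring atoms: N1 bears the plus charge and a triple bond, C7 the minus charge. The right side is a neutral open chain with three double bonds. The six heavy atoms C5, C9, C6, C7, N1 and C10 make up the stretch between the carbon that holds H5 on the left and the carbon that holds it on the right. H5-C10 is the new bond on the product side, and H5-C5 is gone. C5-C9 rises to a double bond, leaving C5 as a methylene end. C9-C6 drops to a single bond. C6-C7 rises to a double bond. The triple bond at N1 is drawn as a double bond on the product side. There C10 is a carbon with one hydrogen, the former H5, beside the difluoromethyl group.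

The geometries, the harmonic frequencies and the energies all come from one level, B3LYP-D3(BJ)/def2-SVP in the gas phase; both reaction energies are taken between the reactant and the product, each at its lowest located minimum, the reactant side's energy being taken off the product side's; the class is one in which one molecule becomes another; ideal gases, 1 atm for each species, 298.15 K: so the free energies are defined; the entropy term is the step's change of entropy times minus the temperature, and entropy that is lost gives that term a plus sign. In electronic energy the reaction energy is -22.5 kcal/mol, in free energy -20.8 kcal/mol: this step's correction comes to +1.7 kcal/mol. By itself the entropy term is +1.2 kcal/mol: no molecule is gained or lost, so almost none of the free motion becomes vibration, or vibration free motion; beside the entropy term stands +0.5 kcal/mol of zero-point energy and thermal enthalpy. Taking every class together, over 17,607 computed steps in which one molecule becomes another, none larger than 26 non-hydrogen atoms, +0.1 kcal/mol is the median correction, and from -1.6 kcal/mol to +3.1 kcal/mol lie four in five; where no class is known, the rule by the count of molecules adds nothing to the electronic reaction energy; keep a margin of 3.0 kcal/mol. The 166 steps counted for this class have their median correction at +2.2 kcal/mol, and four in five of the corrections lie between +1.3 kcal/mol and +3.2 kcal/mol; this step lies inside that range. On a further step of the class the estimate of the reaction energy in free energy is its electronic reaction energy plus 2.2 kcal/mol, with a margin of 1.0 kcal/mol, and at least four in five of the counted corrections lie that near the median; the margins told here describe the correction's spread, not the reaction energy's accuracy. Worked on this step, the rule by the count of molecules keeps -22.5 kcal/mol; the calculation has -20.8 kcal/mol; the two lie 1.7 kcal/mol apart, inside the count's margin of 3.0 kcal/mol. By the class's median, -22.5 kcal/mol plus 2.2 kcal/mol, the estimate for this step is -20.3 kcal/mol: a gap of 0.5 kcal/mol to the computed -20.8 kcal/mol, inside the class's margin of 1.0 kcal/mol; of the two the class's rule lands nearer.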